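`CC(=O)[C@@H:4]1[CH:5]=[CH:8][CH2:3][N:6]=[N:1]1>>CC(=O)/[CH:4]=[CH:5]/[CH:8]=[CH2:3].[N:6]#[N:1]`

`c1cc([C@H:4]2[CH:5]=[CH:8][CH2:3][N:6]=[N:1]2)co1>>c1cc(/[CH:4]=[CH:5]/[CH:8]=[CH2:3])co1.[N:1]#[N:6]`

Read from left to right, both reactions drawn here are of one class: each is a retro-Diels-Alder loss of dinitrogen from a 3,6-dihydropyridazine to a diene.

One group is swapped between the two drawings: the acetyl member has an acetyl group on C4 where the 3-furyl member has a 3-furyl ring. The acetyl group is bonded to C4 through its carbonyl carbon, the 3-furyl ring through a ring carbon. Apart from that group, the two reactants are the same molecule. Each is a six-membered ring of four carbons and two nitrogens, running C4, C5, C8, C3, N6, N1 and back to C4, with double bonds at C5-C8 and N6-N1. C3 is a methylene; C4 carries one hydrogen plus the group. In both reactions C4-N1 and C3-N6 break, and no bond forms between atoms that start out apart. The remaining ring bonds rearrange: C4-C5 rises to a double bond, C8-C3 rises to a double bond, C5-C8 drops to a single bond and N6-N1 rises to a triple bond. Note the group's position: directly on a reacting atom, C4 being one end of the breaking bond C4-N1. The ring opens into two products. One is dinitrogen, from N6 and N1. The other is an open-chain diene running C4, C5, C8, C3, with the group still on C4 and a trans C4-C5 double bond as drawn.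

Two barriers that lie 1.0 kcal/mol or less apart count as too close to call; the geometries come from B3LYP-D3(BJ)/def2-SVP for both levels; the zero of both barriers is the reactant at its lowest located minimum; the barriers are told in electronic energy, in the gas phase. At B3LYP-D3(BJ)/def2-SVP the barrier is 6.6 kcal/mol for the acetyl member and 5.8 kcal/mol for the 3-furyl member; the gap, 0.8 kcal/mol, is too close to call. The barriers at ωB97M-V/def2-TZVP are 10.9 kcal/mol for the acetyl member and 9.3 kcal/mol for the 3-furyl member: the 3-furyl member has the lower one, by 1.6 kcal/mol. Going from B3LYP-D3(BJ)/def2-SVP to ωB97M-V/def2-TZVP, the barrier of the acetyl member moves by +4.3 kcal/mol, that of the 3-furyl member by +3.5 kcal/mol: the gap (the 3-furyl member's barrier less the acetyl member's) goes from -0.8 kcal/mol to -1.6 kcal/mol and so moves by 0.8 kcal/mol. Over 315 counted pairs, made of 253 reactions of this class, a barrier's move has a median size of 3.4 kcal/mol, a gap's move one of 0.4 kcal/mol, and eight of ten gaps move by no more than 0.8 kcal/mol; of the 144 pairs whose gap is called at B3LYP-D3(BJ)/def2-SVP, the order is kept at ωB97M-V/def2-TZVP by 120, turned round by none and too close to call for 24; the count holds this pair too. Where a further pair of the class comes in, take the gap at B3LYP-D3(BJ)/def2-SVP as the estimate of the gap at ωB97M-V/def2-TZVP, usually to within 0.8 kcal/mol; against a gap's 0.4 kcal/mol, a barrier's own median move is 3.4 kcal/mol: twice as much or more; these numbers leave aside how near either level comes to the truth. This pair's own move of the gap, 0.8 kcal/mol, lies within the 0.8 kcal/mol of eight in ten; too close to call at B3LYP-D3(BJ)/def2-SVP, the pair's order is called at ωB97M-V/def2-TZVP: the 3-furyl member has the lower barrier.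

How often such an estimate holds was counted on some computed cases of the class; for further cases it may hold less often.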